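A forecaster given this step could see the structures, the bonds that change, the level and the medium, and it could see no number of the calculation. Drawn with labels, the step is `[H]/[N:5]=[C:1](/C)N.C[N:3]([NH2:4])[CH3:9]>>[H]/[N:4]=[N:3]/C.C[C:1](N)([NH2:5])[CH3:9]`. Of the two molecules, partner A is `C[N:3]([CH3:9])[NH2:4]`, which bears N3, N4, H4 and C9, and partner B is `[H]/[N:5]=[C:1](/C)N`, which bears C1 and N5. In partner A, N3 carries C9 and a second methyl carbon and is bonded to N4, which carries H4. In partner B, C1 is doubly bonded to N5 and also carries a methyl group and an amino group. C1-C9 and N5-H4 form in this step, and C9-N3 and H4-N4 break. N3-N4 rises to a double bond and C1-N5 drops to a single bond. The reacting atoms form a ring of six atoms at the transition state.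

The forecaster reasoned that a methyl group had to migrate between two heavy atoms, and that this was the decisive feature. Such a transfer would run through a trigonal, inverting carbon bonded in part to N3 and in part to C1. The forecaster argued that this carbon had no lone pair or pi system to support the partial bonds. The ring would have to stretch around a long, nearly linear nitrogen-carbon-carbon array, and that should add to the cost. The hydrogen transfer from N4 to N5 was thought to be easy by comparison. The forecaster judged that the new nitrogen-nitrogen double bond would supply some driving force, and that the product with two amino groups on one carbon would gain no special stabilisation. The forecaster concluded that the reaction would be roughly thermoneutral, and that the barrier would come almost entirely from the intrinsic cost of the methyl shift. At the transition state C9-N3 should be strongly stretched. H4-N4 should be considerably elongated as well, with H4 still closer to N4 than to N5. The forecaster reasoned that bond making and bond breaking would balance in such a process, and that the transition state should sit near the middle of the path.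

The optimised saddle point has a single imaginary frequency of 422i cm-1, and the path runs in one stage. For the energies, the level is B3LYP-D3(BJ)/def2-SVP in the gas phase and the energies are given in electronic energy, unless something else is named; a barrier is counted from the complex of the two partners. How high is the barrier? The calculation gives a barrier of 83.1 kcal/mol in electronic energy above the complex of the two partners at M06-2X/def2-TZVP//B3LYP-D3(BJ)/def2-SVP in the gas phase. Beside it stands a barrier of 83.4 kcal/mol in electronic energy above the complex of the two partners at ωB97M-V/def2-TZVP//B3LYP-D3(BJ)/def2-SVP in the gas phase. Third comes a barrier of 73.6 kcal/mol in electronic energy above the complex of the two partners at B3LYP-D3(BJ)/def2-SVP in the gas phase. The blind forecast of 56.0 kcal/mol for the barrier in electronic energy above the complex of the two partners at B3LYP-D3(BJ)/def2-SVP in the gas phase was 17.6 kcal/mol too low.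

The cost of reaching the saddle-point shape splits between the partners: the electronic distortion energy of partner A at B3LYP-D3(BJ)/def2-SVP in the gas phase, 115.3 kcal/mol, is larger than that of partner B, 8.0 kcal/mol. Against that stands an electronic interaction energy of -57.5 kcal/mol between the two distorted partners at the transition state at B3LYP-D3(BJ)/def2-SVP in the gas phase.

The geometry comes next. The breaking carbon-nitrogen bond shows a C9-N3 distance of 1.45 Å at the reactant end of the path and a C9-N3 distance of 2.33 Å at the transition state. The forecast of 2.08 Å for C9-N3 was 0.25 Å too short. The breaking nitrogen-hydrogen bond shows an H4-N4 distance of 1.03 Å at the reactant end of the path and an H4-N4 distance of 1.57 Å at the transition state. The forecast of 1.28 Å for H4-N4 was 0.29 Å too short. The forming bonds stand at a C1-C9 distance of 2.62 Å and an N5-H4 distance of 1.10 Å. The forecast that H4 would still be closer to N4 than to N5 at the transition state does not hold. The product end of the path has a C1-C9 distance of 1.55 Å at the product end of the path and an N5-H4 distance of 1.02 Å.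

How far has each bond come? Here bond orders are Wiberg bond orders in the IAO basis and charges are IAO charges. Among the forming bonds, the bond order of C1-C9 at the transition state, 0.21, is smaller than that of N5-H4, 0.66. Among the breaking bonds, the bond order of C9-N3 at the transition state, 0.36, is larger than that of H4-N4, 0.24. The two remaining ring bonds carry a bond order of 1.57 for N3-N4 at the transition state and a bond order of 1.39 for C1-N5. Between the partners, partner B has given up 0.27 e of charge at the transition state, and partner A has taken up 0.27 e of charge at the transition state. C1-C9 has covered 21% of the way to its product bond order at the transition state, while N5-H4 has covered 73% of the way to its product bond order. C9-N3 has covered 65% of the way to its product bond order, and H4-N4 has covered 76% of the way to its product bond order. The four forming and breaking bonds have made 59% of their change in bond order on average. The blind forecast that the transition state would be central holds: this is a central transition state.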